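What has to be made and broken in `N[C:8](=[CH2:6])[NH2:9].C/[CH:3]=[CH:5]\C>>[H]/[N:9]=[C:8](\N)[CH2:6][CH:5](C)[CH2:3]C`? Two bonds form, C3-H9 and C5-C6, and one breaks, N9-H9. The hydrogen H9 passes from N9 to C3 in the same step. C8-N9 rises to a double bond, while C8-C6 and C5-C3 each drop to a single bond. The amino group stays on C8, and C3 and C5 each keep their methyl group. At the saddle point the reacting atoms C3, H9, N9, C8, C6 and C5 form a ring of six atoms.

What has to be known before a barrier for this step means anything? At the very least, the level behind it. The saddle point and the minima on both sides were optimised at B3LYP-D3(BJ)/def2-SVP. Two further levels, M06-2X/def2-TZVP and ωB97M-V/def2-TZVP, are single points on those same geometries. Three questions are open. How high is the barrier at the level of the geometry? What does each single point give for this one saddle point? By how much does each of those figures differ from the barrier at the level of the geometry?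

A convention comes first: unless something else is named, an energy here is an electronic energy at B3LYP-D3(BJ)/def2-SVP in the gas phase, and a barrier is counted from the separated molecules. The calculation finds a barrier of 21.8 kcal/mol in electronic energy above the separated molecules at B3LYP-D3(BJ)/def2-SVP in the gas phase. What does the first single point give for the same step? It brings a barrier of 30.0 kcal/mol in electronic energy above the separated molecules at M06-2X/def2-TZVP//B3LYP-D3(BJ)/def2-SVP in the gas phase. And the second single point? Here the step has a barrier of 30.6 kcal/mol in electronic energy above the separated molecules at ωB97M-V/def2-TZVP//B3LYP-D3(BJ)/def2-SVP in the gas phase.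

That leaves the question of the distance between these figures, taken one level at a time. Set against B3LYP-D3(BJ)/def2-SVP, M06-2X/def2-TZVP//B3LYP-D3(BJ)/def2-SVP raises the barrier, counted from the separated molecules, by 8.2 kcal/mol, both in electronic energy in the gas phase. For the second single point, set against B3LYP-D3(BJ)/def2-SVP, ωB97M-V/def2-TZVP//B3LYP-D3(BJ)/def2-SVP raises the barrier, counted from the separated molecules, by 8.8 kcal/mol, both in electronic energy in the gas phase.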